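In `C[C@@H:1]1[O:5][CH2:2][CH2:6]1>>C[CH:1]=[O:5].[CH2:2]=[CH2:6]`, the bonds C1-C6 and C2-O5 have to be broken, and C6-C2 and C1-O5 have to become double bonds. The bonds that change in this step: a carbon-carbon bond breaks, a carbon-oxygen bond breaks, a carbon-carbon single bond becomes a double bond and a carbon-oxygen single bond becomes a double bond; the members of its class, steps that start from one molecule, drawn from two public data sets and recomputed here, share this pattern. The sorting looks at the changing bonds and at which of them share an atom, at nothing beyond in the molecule; the members hold up to 9 non-hydrogen atoms. The reactant is a methyl-substituted oxetane, a saturated ring of three carbons and one oxygen, closed in the sequence C1, O5, C2, C6. C1 is the ring carbon that carries the substituent: it bears a methyl group and one hydrogen, and it is a stereocentre as drawn. C2, the other carbon on O5, is a methylene group, and C6, a second methylene group, links C2 to C1. The two bonds that break, C1-C6 and C2-O5, share no atom. At the saddle point the reacting atoms C1, O5, C2 and C6 form a ring of four atoms. One molecule gives two. C1-O5 rises to a double bond, and C1 becomes the carbonyl carbon of acetaldehyde, still bearing its methyl group and its hydrogen, with the stereocentre gone. C6-C2 rises to a double bond, and these two carbons, with two hydrogens on each, make up ethene. On geometries from B3LYP-D3(BJ)/def2-SVP throughout: electronic energies in the gas phase, with barriers from the minimum at the reactant end of the path. Between M06-2X/def2-TZVP and ωB97M-V/def2-TZVP this step's barrier moves by -1.5 kcal/mol: from 67.7 kcal/mol to 66.2 kcal/mol. Among the 99 steps of its class computed alike the median move is -0.9 kcal/mol; between -1.5 kcal/mol and +0.7 kcal/mol lie eight of ten: this step lies at the lower edge of that span. The class's median move, -0.9 kcal/mol, is smaller than the allowance, so it is the allowance that counts; for a next step of this class computed alike, add the class's median to its barrier at M06-2X/def2-TZVP and allow 1.6 kcal/mol either way for the barrier at ωB97M-V/def2-TZVP: the sum lay that near in eight of ten or more of the steps counted. This step itself: 67.7 kcal/mol at M06-2X/def2-TZVP against 66.2 kcal/mol at ωB97M-V/def2-TZVP, 1.5 kcal/mol apart; with the median added 66.8 kcal/mol, 0.6 kcal/mol apart: within the allowance. The 99 steps counted include this step.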